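In `CC(C)C[C-:2]([CH:3]=[CH2:7])[N+:6](C)=[CH2:1]>>CC(C)C[C:2]1=[CH:3][CH2:7][CH2:1][N:6]1C`, the structure on the left places a formal negative charge on C2 and a formal positive charge on N6. C2 carries an isobutyl group and a vinyl group made up of C3 and C7, and N6 carries a methyl group. N6 is also doubly bonded to C1, a methylene end, and C7 is likewise a methylene end. The structure on the right is a five-membered ring with one nitrogen in it, and both formal charges are gone. To reach it, C1-C7 forms, N6-C1 drops to a single bond, C3-C7 drops to a single bond and C2-C3 rises to a double bond. As drawn, from left to right, this step is a 1,5-electrocyclisation of a C-vinyl azomethine ylide. Two questions stand open. How high is the saddle point between these two structures? And how much does that height depend on the kind of energy in which it is quoted?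

Before any number, the terms of the discussion need fixing: energies are given in electronic energy at ωB97M-V/def2-TZVP//B3LYP-D3(BJ)/def2-SVP in the gas phase, unless something else is named, and a barrier is counted from the reactant at its lowest located minimum. On that footing, closing C1-C7 costs a barrier of 9.8 kcal/mol in electronic energy above the reactant at its lowest located minimum at ωB97M-V/def2-TZVP//B3LYP-D3(BJ)/def2-SVP in the gas phase. The remaining kinds of energy are taken in turn from this bare electronic figure.

Zero-point energy is the vibrational energy that a molecule keeps even in its lowest quantum state. Once that term enters, the calculation arrives at a barrier of 9.4 kcal/mol in electronic energy with zero-point energy above the reactant at its lowest located minimum at ωB97M-V/def2-TZVP//B3LYP-D3(BJ)/def2-SVP in the gas phase. Turning to enthalpy, the calculation finds a barrier of 9.0 kcal/mol in enthalpy above the reactant at its lowest located minimum at ωB97M-V/def2-TZVP//B3LYP-D3(BJ)/def2-SVP in the gas phase. The free energy comes next, and its harmonic form yields a barrier of 9.4 kcal/mol in free energy (harmonic, 1 atm) above the reactant at its lowest located minimum at ωB97M-V/def2-TZVP//B3LYP-D3(BJ)/def2-SVP in the gas phase. The treatment of low modes is a further choice, and the calculation reaches a barrier of 9.6 kcal/mol in free energy (low modes after Grimme, 1 atm) above the reactant at its lowest located minimum at ωB97M-V/def2-TZVP//B3LYP-D3(BJ)/def2-SVP in the gas phase. The final choice is the standard state. The harmonic treatment then comes to a barrier of 9.4 kcal/mol in free energy (harmonic, 1 M) above the reactant at its lowest located minimum at ωB97M-V/def2-TZVP//B3LYP-D3(BJ)/def2-SVP in the gas phase. With the low modes after Grimme, the value is a barrier of 9.6 kcal/mol in free energy (low modes after Grimme, 1 M) above the reactant at its lowest located minimum at ωB97M-V/def2-TZVP//B3LYP-D3(BJ)/def2-SVP in the gas phase.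

What remains is where the step leads. The ring closure has a -50.8 kcal/mol reaction energy in electronic energy between the minima at the two ends of the path at ωB97M-V/def2-TZVP//B3LYP-D3(BJ)/def2-SVP in the gas phase. The calculation also gives a -43.6 kcal/mol reaction energy in electronic energy between the minima at the two ends of the path at B3LYP-D3(BJ)/def2-SVP in the gas phase.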